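In `N#C[C@@H:3]([CH3:1])[CH2:8][OH:9]>>N#C[CH:3]=[CH2:1].[O:9]=[CH2:8].[H][H]` H1-H9 has to form, and C1-H1, C3-C8 and O9-H9 have to break. The steps of one class all share one pattern of changing bonds between the same elements; in this step a hydrogen-hydrogen bond forms, a carbon-carbon bond breaks, a carbon-hydrogen bond breaks, a hydrogen-oxygen bond breaks, a carbon-carbon single bond becomes a double bond and a carbon-oxygen single bond becomes a double bond; the members are steps that start from one molecule, taken from two public data sets and computed anew. Membership goes by the changing bonds and by which of them share an atom, not by what else the molecule bears; the largest member has 8 non-hydrogen atoms. The starting material is a small hydroxy nitrile, drawn as a single enantiomer, and it stands alone on the left. C3 is its stereocentre: it bears the cyano group, one hydrogen, the methyl carbon C1 and the methylene carbon C8. C1 holds three hydrogens, and H1 is one of them. C8 holds two hydrogens and the hydroxyl oxygen O9, and H9 is the hydrogen on O9. Three bonds break: C3-C8 breaks, which parts the carbon skeleton at the stereocentre; C1-H1 breaks at the methyl group; and O9-H9 breaks at the hydroxyl group. At the saddle point the reacting atoms H1, C1, C3, C8, O9 and H9 form a ring of six atoms. One molecule gives three. H1-H9 forms, and dihydrogen is the new small molecule. C1-C3 rises to a double bond in acrylonitrile, where C3 now bears the cyano group and one hydrogen, C1 bears two hydrogens, and the stereocentre is gone. C8-O9 rises to a double bond in formaldehyde, where C8 bears two hydrogens and O9 bears none. The two barriers are taken from the minimum at the reactant end of the path; one level serves throughout, B3LYP-D3(BJ)/def2-SVP, for geometries and harmonic frequencies too; free energies are for an ideal gas at 1 atm, 298.15 K; in this class one molecule passes through the saddle point. The Gibbs free energy of activation is the electronic barrier plus the changes in zero-point energy and thermal enthalpy, plus the entropy term, which is minus the temperature times the change in entropy. -7.9 kcal/mol: that is the correction of this step, whose barrier is 80.6 kcal/mol in electronic energy and 72.7 kcal/mol in free energy. The entropy term alone comes to -0.4 kcal/mol: a single molecule keeps its translation and nearly all its rotation on the way to the saddle point. Over 41 counted steps of the class: a median correction of -7.5 kcal/mol, -8.7 kcal/mol to -5.5 kcal/mol for four in five; this step's correction lies inside that range. For a further step of the class: its electronic barrier less 7.5 kcal/mol, margin 2.0 kcal/mol: enough in at least four of five counted steps. Checked on this step itself: 73.1 kcal/mol from the rule, 72.7 kcal/mol from the calculation, a distance of 0.4 kcal/mol, inside the margin. B3LYP-D3(BJ)/def2-SVP puts this step's electronic barrier too low: on the same geometries ωB97M-V/def2-TZVP gives 90.8 kcal/mol.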